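`C=C[C:7]#[N+:5][O-:9].C[C:3](C)=[CH:2]C=O`

Let us begin with what stays the same in both reactions. One partner is the nitrile oxide `C=C[C:7]#[N+:5][O-:9]`, with its vinyl group on C7, and the other is an alkene whose carbon C3 carries two methyl groups. Two bonds form, C7-C3 and O9-C2, C3-C2 drops to a single bond, C7-N5 drops to a double bond, and a ring of five atoms closes through C7, N5, O9, C2 and C3.

Now the one change. It stands on C2: the formyl member starts from `C[C:3](C)=[CH:2]C=O`, the chloro member from `C[C:3](C)=[CH:2]Cl`. The group therefore sits directly on an atom that gains a bond, O9-C2, and right next to C3, the atom that gains C7-C3. We have three questions on the board. What does this one group do to the barrier? Which of the two new bonds shows a difference at the transition state? And where does each reaction end?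

We need a convention for the energies: energies are given in electronic energy at ωB97M-V/def2-TZVP//B3LYP-D3(BJ)/def2-SVP in the gas phase, unless something else is named, and a barrier is counted from the separated molecules. With that in place, we can take the barrier. In the calculation, from the formyl member to the chloro member the barrier in electronic energy above the separated molecules at ωB97M-V/def2-TZVP//B3LYP-D3(BJ)/def2-SVP in the gas phase goes up by 2.9 kcal/mol, from 16.6 kcal/mol to 19.5 kcal/mol.

Let us go to the transition states, and for these we also fix our terms: the bond orders are of Wiberg's kind, in the IAO basis, at B3LYP-D3(BJ)/def2-SVP. The formyl member has lengths of 2.13 Å for C7-C3 and 2.34 Å for O9-C2 at the transition state of the formyl member, and the chloro member has lengths of 2.19 Å for C7-C3 and 2.33 Å for O9-C2 at the transition state of the chloro member. We start from O9-C2, the new bond on the atom that carries the group, and put the two members side by side: the two members are about the same in the O9-C2 distance, the share of its change in bond order that C7-C3 has made and the share of its change in bond order that O9-C2 has made, all at the transition state.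

What about C7-C3, at the neighbouring carbon? Here, C7-C3 at the transition state of the formyl member, 2.13 Å, is shorter than that bond at the transition state of the chloro member, 2.19 Å. Which of the new bonds has come further in the formyl member? In the optimised structure, C7-C3 is further along than O9-C2 at the transition state of the formyl member. And where do these saddle points stand on the path between the two sides? For this pair, the transition state is early in both members.

Now the far end of the step. The products are `C=C[C:7]1=[N:5][O:9][C@@H:2](C=O)[C:3]1(C)C` and `C=C[C:7]1=[N:5][O:9][C@H:2](Cl)[C:3]1(C)C`, in which C2 holds O9 and the varied group, while C3 holds its two methyl groups and C7. As computed, the reaction energy in electronic energy between the separate, relaxed molecules of the two sides at ωB97M-V/def2-TZVP//B3LYP-D3(BJ)/def2-SVP in the gas phase for the formyl member, -44.1 kcal/mol, is higher than that for the chloro member, -48.8 kcal/mol.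

One more question for the board: how do the two barriers stand at the level of the geometries themselves? The calculation has it that the barrier in electronic energy above the separated molecules at B3LYP-D3(BJ)/def2-SVP in the gas phase for the formyl member, 11.7 kcal/mol, is lower than that for the chloro member, 14.6 kcal/mol.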